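Here is the step: `O=C1CC[N+:1](=[CH2:4])[N-:5]1.c1csc([C:2]#[CH:9])c1>>O=C1CC[N:1]2[CH2:4][C:2](c3cccs3)=[CH:9][N:5]12`. Two bonds have to be made: C4-C2 and N5-C9. The drawing shows no bond breaking outright. C4-N1 drops to a single bond. C2-C9 drops to a double bond.

I check the partners atom by atom. In `[CH2:4]=[N+:1]1CCC(=O)[N-:5]1`, N1 carries the positive charge and N5 the negative one. C4 is the methylene end on N1. In `[CH:9]#[C:2]c1cccs1`, C2 carries the thiophene ring and C9 carries the hydrogen. So the methylene carbon C4 goes to the ring-bearing carbon C2, and N5 goes to the terminal carbon C9. The product `O=C1CCN2CC(c3cccs3)=CN12` has a new five-membered ring.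

As drawn, from left to right, this step is a 1,3-dipolar cycloaddition of an azomethine imine to an alkyne.

Now I fix the geometries. The saddle point and the minima on both sides were optimised at B3LYP-D3(BJ)/def2-SVP, and every other level I use is a single point on those geometries. How high is the barrier? How far does that number differ from level to level? And what about the reaction energy?

Energies are given in electronic energy at B3LYP-D3(BJ)/def2-SVP in the gas phase and a barrier is counted from the separated molecules, unless something else is named.

I begin at the geometry's own level, where the calculation has a barrier that comes to 5.6 kcal/mol in electronic energy above the separated molecules at B3LYP-D3(BJ)/def2-SVP in the gas phase. For the whole step I note a reaction energy that comes to -62.6 kcal/mol in electronic energy between the separate, relaxed molecules of the two sides at B3LYP-D3(BJ)/def2-SVP in the gas phase.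

I take the other levels one functional at a time. The opening single point brings a barrier that comes to 13.8 kcal/mol in electronic energy above the separated molecules at B3LYP/def2-SVP//B3LYP-D3(BJ)/def2-SVP in the gas phase. For the whole step I write down a reaction energy that comes to -55.4 kcal/mol in electronic energy between the separate, relaxed molecules of the two sides at B3LYP/def2-SVP//B3LYP-D3(BJ)/def2-SVP in the gas phase. Set against B3LYP-D3(BJ)/def2-SVP, B3LYP/def2-SVP//B3LYP-D3(BJ)/def2-SVP raises the barrier, counted from the separated molecules, by 8.2 kcal/mol; both barriers are in electronic energy in the gas phase.

Next comes one functional with two basis sets. I start with a barrier that comes to 9.0 kcal/mol in electronic energy above the separated molecules at M06-2X/6-311+G(d,p)//B3LYP-D3(BJ)/def2-SVP in the gas phase. Beside it I put a reaction energy that comes to -58.6 kcal/mol in electronic energy between the separate, relaxed molecules of the two sides at M06-2X/6-311+G(d,p)//B3LYP-D3(BJ)/def2-SVP in the gas phase. Set against B3LYP-D3(BJ)/def2-SVP, M06-2X/6-311+G(d,p)//B3LYP-D3(BJ)/def2-SVP raises the barrier, counted from the separated molecules, by 3.4 kcal/mol; both barriers are in electronic energy in the gas phase.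

I change the basis set and stay with that name. Now I have a barrier that comes to 11.1 kcal/mol in electronic energy above the separated molecules at M06-2X/def2-TZVP//B3LYP-D3(BJ)/def2-SVP in the gas phase. Beside it goes a reaction energy that comes to -56.9 kcal/mol in electronic energy between the separate, relaxed molecules of the two sides at M06-2X/def2-TZVP//B3LYP-D3(BJ)/def2-SVP in the gas phase. Set against B3LYP-D3(BJ)/def2-SVP, M06-2X/def2-TZVP//B3LYP-D3(BJ)/def2-SVP raises the barrier, counted from the separated molecules, by 5.5 kcal/mol; both barriers are in electronic energy in the gas phase.

One functional remains. The calculation there has a barrier that comes to 7.9 kcal/mol in electronic energy above the separated molecules at ωB97X-D/def2-SVP//B3LYP-D3(BJ)/def2-SVP in the gas phase. I pair it with a reaction energy that comes to -68.9 kcal/mol in electronic energy between the separate, relaxed molecules of the two sides at ωB97X-D/def2-SVP//B3LYP-D3(BJ)/def2-SVP in the gas phase. Set against B3LYP-D3(BJ)/def2-SVP, ωB97X-D/def2-SVP//B3LYP-D3(BJ)/def2-SVP raises the barrier, counted from the separated molecules, by 2.3 kcal/mol; both barriers are in electronic energy in the gas phase.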